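`[CH2:1]=[O+:8][O-:6].CC(=O)N(C)[CH:4]=[CH2:5]>>CC(=O)N(C)[CH:4]1[CH2:1][O:8][O:6][CH2:5]1`

`[CH2:1]=[O+:8][O-:6].CC(C)(C)[CH:4]=[CH2:5]>>CC(C)(C)[CH:4]1[CH2:1][O:8][O:6][CH2:5]1`

Taken from left to right as drawn, the one reaction is a 1,3-dipolar cycloaddition of a carbonyl oxide to an alkene and so is the other.

Same in both, left-hand side: the carbonyl oxide, a chain of C1, O8 and O6. The methylene carbon C1 is double-bonded to O8, O8 carries the positive formal charge and the terminal O6 the negative one. Beside it stands an alkene, with C4 and C5 joined by a double bond and C5 a methylene end. Same in both, right-hand side: one molecule, a five-membered ring of three carbons and two oxygens, running C4, C1, O8, O6, C5 and back to C4. Two bonds form, C1-C4 and O6-C5, and they are the new links between the two partners. C1-O8 drops to a single bond, and so does C4-C5. Both formal charges are gone on the right. No bond between these atoms breaks. The one group that changes is the substituent on C4. In the acetyl(methyl)amino member it is a nitrogen bearing a methyl and an acetyl; in the tert-butyl member it is a quaternary carbon bearing three methyls. On both sides of each reaction that group sits directly on C4, an atom whose bonds change.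

Neither the kind of energy nor the level changes: each number is an electronic reaction energy at B3LYP-D3(BJ)/def2-SVP; reactants and products keep their gas-phase structures, and the solvent model is applied to these in a single-point calculation; for both members the reaction energy is taken between the separate, relaxed molecules of the two sides, right-hand side less left-hand side; lower means further towards the negative; at 1.0 kcal/mol or less apart, two reaction energies are too close to call.

In the gas phase, -61.6 kcal/mol is computed as the reaction energy of the acetyl(methyl)amino member, -66.7 kcal/mol as that of the tert-butyl member; the two differ by 5.1 kcal/mol, with the tert-butyl member the lower.

For the reaction energy in a conductor-like polarizable continuum model of toluene the calculation returns -59.6 kcal/mol for the acetyl(methyl)amino member and -64.8 kcal/mol for the tert-butyl member, so that the tert-butyl member lies 5.2 kcal/mol lower.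

The tert-butyl member's reaction energy less the acetyl(methyl)amino member's equals the energy of an exchange on paper, in which the tert-butyl member's reaction runs forwards and the acetyl(methyl)amino member's backwards.

From the gas phase to the conductor-like model of toluene, +2.0 kcal/mol is the shift of the acetyl(methyl)amino member's reaction energy and +1.9 kcal/mol that of the tert-butyl member's; the difference reads -5.1 kcal/mol in the gas phase and -5.2 kcal/mol in the conductor-like model of toluene and so changes by 0.1 kcal/mol.

For 196 pairs from 175 reactions of the class, the median sizes are 2.3 kcal/mol for the shift of a reaction energy and 0.3 kcal/mol for the change of a difference; in eight pairs out of ten the change stays at 0.6 kcal/mol or less; a lower member can be named in the gas phase in 136 pairs: in the conductor-like model of toluene the same member is lower in 130, the other in none, and the call is too close in 6; this pair is part of that count.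

If the pair is a new one of this class, no correction is applied: the difference in the gas phase is taken over in the conductor-like model of toluene, and eight times out of ten that misses by 0.6 kcal/mol or less; the lower member stays the lower in 130 of 136 pairs that can be ranked; one reaction energy alone shifts by 2.3 kcal/mol in the median, at least double the 0.3 kcal/mol of a difference; the 0.6 kcal/mol reflects how the differences scatter, not how accurate the continuum model is.

Carried over unchanged, this pair's difference would be off by 0.1 kcal/mol, within the 0.6 kcal/mol allowed; in the gas phase as in the conductor-like model of toluene, the lower reaction energy belongs to the tert-butyl member.

How often such an estimate holds was counted on some computed cases of the class; for further cases it may hold less often.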